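In `COC/[CH:2]=[N+:5]1/CCC(=O)[N-:4]1.N#CC[N:6]=[CH2:3]>>COC[C@@H:2]1[N:5]2CCC(=O)[N:4]2[CH2:3][N:6]1CC#N`, C2 carries a methoxymethyl group and is double-bonded to the ring nitrogen N5, which bears the formal positive charge; N4, with the formal negative charge, is bonded to N5 and to the carbonyl carbon of the same five-membered ring. In the other molecule, N6 carries a cyanomethyl group and is double-bonded to C3, a methylene end. As drawn, from left to right, this step is a 1,3-dipolar cycloaddition of an azomethine imine to an imine. Partner A is `COC/[CH:2]=[N+:5]1/CCC(=O)[N-:4]1`, which bears C2, N4 and N5, and partner B is `[CH2:3]=[N:6]CC#N`, which bears C3 and N6. Two bonds must form, C2-N6 and N4-C3, while C2-N5 drops to a single bond and N6-C3 drops to a single bond.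

How far apart are the reacting atoms at the transition state, and how far has each bond changed there? Which partner gives up electrons? How high is the barrier, and where does the step end?

The exo transition state has 2.12 Å for C2-N6 and 1.98 Å for N4-C3 at the transition state. The path ends with C2-N6 measuring 1.47 Å at the product end of the path and N4-C3 measuring 1.44 Å. The bond orders are of Wiberg's kind, in the IAO basis and the charges are IAO charges, at B3LYP-D3(BJ)/def2-SVP. The two forming bonds appear as C2-N6 with a bond order of 0.39 at the transition state and N4-C3 with a bond order of 0.47. The two bonds drawn double in the partners appear as C2-N5 with a bond order of 1.36 and N6-C3 with a bond order of 1.44. In terms of progress, the two forming bonds have made 44% of their change in bond order on average, and the transition state is central. The calculation also assigns a synchronicity of 0.91 at the transition state, and along the path the bonds change in one stage.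

The flow of electrons comes next: partner A has given up 0.14 e of charge at the transition state, and partner B has taken up 0.14 e of charge at the transition state. Among the frontier orbitals, the gap from the HOMO of partner A to the LUMO of partner B at B3LYP-D3(BJ)/def2-SVP, 5.1 eV, is smaller than the gap from the HOMO of partner B to the LUMO of partner A at B3LYP-D3(BJ)/def2-SVP, 6.0 eV.

The setting, unless another is named: free energy (low modes after Grimme, 1 M), ωB97M-V/def2-TZVP//B3LYP-D3(BJ)/def2-SVP, the gas phase, with a barrier measured from the complex of the two partners. What does it cost to bend each partner into shape, and what does their contact return? The 19.7 kcal/mol of electronic energy to distort partner A, the 14.6 kcal/mol of electronic energy to distort partner B and the electronic interaction energy of -25.8 kcal/mol between them add up to the barrier of 8.5 kcal/mol in electronic energy above the separated molecules at B3LYP-D3(BJ)/def2-SVP in the gas phase. For the climb from the complex, the calculation gives a 25.2 kcal/mol barrier in free energy (low modes after Grimme, 1 M) above the complex of the two partners at ωB97M-V/def2-TZVP//B3LYP-D3(BJ)/def2-SVP in the gas phase. The step closes with a reaction energy that comes to -16.4 kcal/mol in free energy (low modes after Grimme, 1 M) between the minima at the two ends of the path at ωB97M-V/def2-TZVP//B3LYP-D3(BJ)/def2-SVP in the gas phase.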